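A: On seeing `[H]/[N:8]=[C:7](\N)[CH:4]=[C:5]=O` the forecaster thought of a ring closure by the lone pair on the imine nitrogen. The forecaster reasoned that the central ketene carbon would be the place of attack.

B: That much can be read off the drawing. N8-C5 forms, and with C7 and C4 a ring of four atoms closes to give `N[C:7]1=[CH:4][C:5](=O)[NH:8]1`. What did the forecaster make of the cost?

A: The forecaster pictured the open chain as a conjugated system that should hold together well. It reasoned that giving up this delocalization for a small ring should cost energy. It also thought that the nitrogen would have to swing round to reach the ketene carbon, and that this distortion of the chain should add to the barrier.

B: And the place of the transition state along the path?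

A: The forecaster expected the closure to cost energy overall. It reasoned that the transition state should therefore come late, and that the new bond should by then be short, with the ring close to shut.

B: Then to the calculation. What does the saddle point look like?

A: The reacting atoms form the ring of four atoms, and the calculation gives a single imaginary frequency of 399i cm-1. As for the course, the path runs in one stage. The calculation gives an N8-C5 distance of 1.93 Å at the transition state, and beyond it stands an N8-C5 distance of 1.52 Å at the product end of the path.

B: How far has the new bond come in terms of bond order?

A: A word on terms: by bond order is meant the Wiberg bond order in the IAO basis, by charge the IAO charge, at B3LYP-D3(BJ)/def2-SVP. The calculation gives a bond order of 0.45 for N8-C5 at the transition state, and N8-C5 has made 49% of its change in bond order.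

B: What about the other bonds of the ring?

A: At the same point the calculation gives a bond order of 1.37 for C4-C5, a bond order of 1.19 for C7-C4 and a bond order of 1.40 for C7-N8.

B: Do the charges on the two atoms that join tell anything?

A: The calculation starts from N8 with a charge of -0.55 e at the reactant end of the path and C5 with a charge of 0.48 e. At the saddle point it finds N8 with a charge of -0.52 e at the transition state and C5 with a charge of 0.46 e.

B: Now the energies. On what footing?

A: The convention is this: what follows is electronic energy at ωB97M-V/def2-TZVP on geometries from B3LYP-D3(BJ)/def2-SVP in the gas phase wherever nothing else is named, with each barrier counted from the minimum at the reactant end of the path. The calculation gives a barrier of 14.0 kcal/mol in electronic energy above the minimum at the reactant end of the path at ωB97M-V/def2-TZVP//B3LYP-D3(BJ)/def2-SVP in the gas phase.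

B: And across the whole step?

A: The calculation gives a reaction energy of 5.6 kcal/mol in electronic energy between the minima at the two ends of the path at ωB97M-V/def2-TZVP//B3LYP-D3(BJ)/def2-SVP in the gas phase.

B: Then the verdicts, item by item. The height comes up to begin with.

A: On the height: the blind forecast of 30.0 kcal/mol for the barrier in electronic energy above the minimum at the reactant end of the path at ωB97M-V/def2-TZVP//B3LYP-D3(BJ)/def2-SVP in the gas phase came out 16.0 kcal/mol too high.

B: The distance?

A: On the new bond: the blind forecast of 1.75 Å for N8-C5 at the transition state came out 0.18 Å too short.

B: And the position?

A: On the position: the blind forecast that the transition state would be late does not hold: the transition state is central.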